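Same two molecules at the start, two ways to join them. On one side I have `[CH:6]#[N+:3][NH-:1]`, a chain of C6, N3 and N1, with a positive charge drawn on N3 and a negative one on N1. On the other I have `COC(=O)C[C:8]#[CH:2]`, with a triple bond between C8 and C2. C8 carries the side chain with the ester group, and C2 carries a hydrogen. The two ends of the chain are C6 and N1, and the two targets are C8 and C2. Two bonds form on each path, and only the pairing differs.

I write out the pairing called substituted carbon at carbon: `[CH:6]#[N+:3][NH-:1].COC(=O)C[C:8]#[CH:2]>>COC(=O)C[c:8]1[cH:6][n:3][nH:1][cH:2]1`. Here C6-C8 forms and N1-C2 forms. I trace the ring of `COC(=O)C[c:8]1[cH:6][n:3][nH:1][cH:2]1`: C8, C6, N3, N1, C2, back to C8. C8 has C6 and C2 as ring neighbours.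

Now the pairing called substituted carbon at nitrogen: `[CH:6]#[N+:3][NH-:1].COC(=O)C[C:8]#[CH:2]>>COC(=O)C[c:8]1[nH:1][n:3][cH:6][cH:2]1`. Here C6-C2 forms and N1-C8 forms. I trace the ring of `COC(=O)C[c:8]1[cH:2][cH:6][n:3][nH:1]1`: C8, N1, N3, C6, C2, back to C8. This time C8 has N1 and C2 as ring neighbours. Both rings have five atoms, and the ester side chain stays on C8 in both.

That leaves my questions. How far has each new bond come on each path? How high is each barrier? What differs between the two transition states?

I fix my terms for what comes next: by bond order is meant the Wiberg bond order in the IAO basis, by charge the IAO charge, at B3LYP-D3(BJ)/def2-SVP.

I start with the carbon pairing. The saddle point shows C6-C8 at 2.33 Å and N1-C2 at 2.39 Å at the transition state of the substituted carbon at carbon path. Which of the two new bonds has come further? At the transition state of the substituted carbon at carbon path, C6-C8 and N1-C2 are about equally far along.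

Now I switch to the nitrogen pairing. The reacting atoms of this path form a ring of five atoms at its transition state. The optimised structure has C6-C2 at 2.36 Å and N1-C8 at 2.36 Å at the transition state of the substituted carbon at nitrogen path. I ask the same question of this pair. C6-C2 and N1-C8 are about equally far along at the transition state of the substituted carbon at nitrogen path.

Where along each path does the saddle point stand? The transition state is early in both paths.

Next comes the energy. Here the level is ωB97M-V/def2-TZVP//B3LYP-D3(BJ)/def2-SVP in the gas phase, energies are told in electronic energy and a barrier is measured from the separated molecules, save where something else is named. How high is each barrier? In the calculation, from the substituted carbon at carbon path to the substituted carbon at nitrogen path the barrier in electronic energy above the separated molecules at ωB97M-V/def2-TZVP//B3LYP-D3(BJ)/def2-SVP in the gas phase goes down by 1.7 kcal/mol, from 8.4 kcal/mol to 6.7 kcal/mol. On that gap, the substituted carbon at nitrogen path is favoured over the substituted carbon at carbon path, of the paths computed.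

Now I put the two transition states side by side, one atom pair at a time. I begin with the ends of the chain. For these two atoms, the two paths are about the same in the charge on C6 and the charge on N1, all at the transition state.

The carbons of the triple bond are what trade partners between the paths, and I look at them next. What charge does each one carry? With the carbon pairing, the optimised structure carries a charge of -0.06 e on C8 at the transition state of the substituted carbon at carbon path and a charge of -0.21 e on C2. With the nitrogen pairing, it carries a charge of -0.04 e on C8 at the transition state of the substituted carbon at nitrogen path and a charge of -0.23 e on C2.

I move on to the finished rings. Set side by side, the reaction energy in electronic energy between the separate, relaxed molecules of the two sides at ωB97M-V/def2-TZVP//B3LYP-D3(BJ)/def2-SVP in the gas phase on the substituted carbon at nitrogen path, -114.9 kcal/mol, is lower than that on the substituted carbon at carbon path, -112.3 kcal/mol.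

One last look at the barriers: the barrier in electronic energy above the separated molecules at B3LYP-D3(BJ)/def2-SVP in the gas phase on the substituted carbon at carbon path, 5.5 kcal/mol, is higher than that on the substituted carbon at nitrogen path, 2.6 kcal/mol.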